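`c1ccc(O[C:7](/[CH:4]=[CH:9]\[CH:3]=[CH2:8])=[CH2:5])cc1>>c1ccc(O[C:7]2=[CH:4][CH:9]=[CH:3][CH2:8][CH2:5]2)cc1`

`CC(=O)N[C:7](/[CH:4]=[CH:9]\[CH:3]=[CH2:8])=[CH2:5]>>CC(=O)N[C:7]1=[CH:4][CH:9]=[CH:3][CH2:8][CH2:5]1`

One class holds both reactions shown: taken from left to right as drawn, either one is a 6 pi electrocyclic ring closure.

Same in both reactions: the left-hand side is an open chain of six carbons, running from the methylene end C5 through C7, C4, C9 and C3 to the methylene end C8, with a group on C7. The right-hand side of each reaction holds a new six-membered ring that carries this group.

Now the bonds, told once for both members. The new bond is C8-C5, which joins the two chain ends and closes the ring. C7-C5, C9-C4 and C8-C3, all double on the left-hand side, each drop to a single bond. C4-C7 and C3-C9, both single on the left-hand side, each rise to a double bond.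

The one thing changed between the reactions is the group on C7. The phenoxy member has a phenyl ring joined to C7 through oxygen. The acetamido member has an acetyl group joined to C7 through nitrogen, and that nitrogen also carries one hydrogen. Either group stands on C7 on both sides of the arrow. C7 is itself an atom whose bonds change, and it stands next to C5, one end of the new bond.

Both reaction energies are defined alike: the difference between the reactant and the product, each at its lowest located minimum, with the left-hand side subtracted; the same structures, those optimised at B3LYP-D3(BJ)/def2-SVP, are used at both levels; gas phase and electronic energy are common to the four reaction energies; which member has the lower, that is the more negative, reaction energy is said only for differences above 1.0 kcal/mol.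

At B3LYP/def2-SVP the phenoxy member shows a reaction energy of -17.8 kcal/mol, the acetamido member one of -20.5 kcal/mol; the two differ by 2.7 kcal/mol, with the acetamido member the lower.

For the reaction energy at B3LYP-D3(BJ)/def2-SVP the calculation returns -19.0 kcal/mol for the phenoxy member and -21.3 kcal/mol for the acetamido member; the difference comes to 2.3 kcal/mol, and the lower value belongs to the acetamido member.

The acetamido member's reaction energy less the phenoxy member's equals the energy of an exchange on paper, in which the acetamido member's reaction runs forwards and the phenoxy member's backwards.

Putting B3LYP-D3(BJ)/def2-SVP in place of B3LYP/def2-SVP shifts the phenoxy member's reaction energy by -1.2 kcal/mol and the acetamido member's by -0.8 kcal/mol; the difference was -2.7 kcal/mol and becomes -2.3 kcal/mol: a change of 0.4 kcal/mol.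

Within the class (108 counted pairs from 88 reactions), the median sizes are 1.0 kcal/mol for the shift of a reaction energy and 0.4 kcal/mol for the change of a difference; in eight pairs out of ten the change stays at 1.0 kcal/mol or less; of 78 pairs with a lower member at B3LYP/def2-SVP, that member is still the lower at B3LYP-D3(BJ)/def2-SVP in 75, the other one in none, and the call is too close in 3; that count includes this pair.

On a further pair from this class, take the difference at B3LYP-D3(BJ)/def2-SVP to be its value at B3LYP/def2-SVP: within 1.0 kcal/mol of that value eight times out of ten; of the 78 ranked pairs the ranking survives in 75; the 0.4 kcal/mol of a difference compares with 1.0 kcal/mol for a reaction energy on its own: at least double; agreement between the two settings is counted; the accuracy of either level is a separate matter.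

In this pair the difference changes by 0.4 kcal/mol, within the rule's 1.0 kcal/mol; and the acetamido member keeps the lower reaction energy from B3LYP/def2-SVP to B3LYP-D3(BJ)/def2-SVP.

How often such an estimate holds was counted on some computed cases of the class; for further cases it may hold less often.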